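Which bonds have to be made and which have to be broken in `COC(=O)[C:7](/[CH:4]=[N:9]/C)=[N+:1]=[N-:2]>>COC(=O)[c:7]1[cH:4][n:9](C)[n:2][n:1]1`?

As drawn, from left to right, this step is a ring closure of an alpha-diazoimine to a 1,2,3-triazole.

The bond that has to be made is N9-N2, which joins the imine nitrogen N9 to the terminal nitrogen N2 of the diazo group and closes the ring. No link between two atoms has to be broken outright. What has to be given up is one bond of each of two double bonds, as the product reads when written with alternating single and double bonds. In that form, N9-C4 drops to a single bond, and the carbon-nitrogen double bond at the diazo carbon C7 becomes a single bond as well, while C4-C7 rises to a double bond. On the left stands an open chain, with the diazo group, N1 and N2, on C7 and the imine, C4 and N9, also on C7. On the right stands a 1,2,3-triazole, a neutral five-membered ring with three adjacent nitrogens. The formal plus charge on N1 and the formal minus charge on N2 of the reactant are gone in the product. At the reacting atoms, C7 carries the methyl ester group, C4 a hydrogen and N9 a methyl group.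

In this class one molecule becomes another; for both reaction energies the reactant side's energy is taken off the product side's: a difference between the reactant and the product, each at its lowest located minimum; everything here is at B3LYP-D3(BJ)/def2-SVP in the gas phase, the geometries and harmonic frequencies too. In electronic energy the reaction energy is -17.5 kcal/mol, with zero-point energy -15.4 kcal/mol: this step's correction comes to +2.1 kcal/mol. The correction is a change in zero-point energy, the energy that every vibration keeps even at absolute zero: as many molecules leave as entered, and what changes is how stiff the vibrations are. Leaving the class aside and counting all 14,077 computed steps in which one molecule becomes another, none larger than 26 non-hydrogen atoms, the median correction is 0.0 kcal/mol, four in five from -0.9 kcal/mol to +1.8 kcal/mol; where no class is known, nothing is added to the electronic reaction energy; keep a margin of 1.8 kcal/mol. In this class by itself 92 steps are counted: a median correction of +2.1 kcal/mol, with four in five from +1.8 kcal/mol to +2.5 kcal/mol; this step's own correction lies inside that range. To estimate the reaction energy with zero-point energy of a further step of this class, add 2.1 kcal/mol to its electronic reaction energy and allow 0.4 kcal/mol, that range's farthest reach from its median; neither margin says how accurate a reaction energy is at this level: each measures the spread of the correction. Here the rule by the count of molecules leaves -17.5 kcal/mol as it stands, and the calculation gives -15.4 kcal/mol: a gap of 2.1 kcal/mol, outside that rule's margin of 1.8 kcal/mol. The class's rule on this step: -17.5 kcal/mol plus 2.1 kcal/mol gives -15.4 kcal/mol, which is the computed value to the tenth; of the two the class's rule lands nearer.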